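Two halogens mark the step `[OH+]=C([C:4](Cl)=[CH2:9])/[CH:1]=[CH:2]/F>>OC1=[CH:1][C@H:2](F)[CH2:9][C+:4]1Cl`: a chlorine on C4 and a fluorine on C2. As drawn, from left to right, this step is a Nazarov cyclisation.

Start with the reactant, a cation. It is a ketone protonated at oxygen, with the positive charge drawn on that oxygen and an alkene arm on each side of the carbonyl carbon. That carbon carries no label, and its three neighbours are the oxygen, C1 and C4. On one side sits C4, which bears the chlorine and is double-bonded to C9. C9 is a methylene end with two hydrogens and no other group. On the other side sits C1, which bears one hydrogen and is double-bonded to C2. C2 bears one hydrogen and the fluorine. Counting along the chain gives five carbons: C9, C4, the carbonyl carbon, C1 and C2. The two ends of that chain are C9 and C2, one with hydrogens alone and the other with fluorine.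

Now the bonds. The new bond is C9-C2, and it joins those two chain ends. The C9-C4 double bond drops to a single bond, and the C1-C2 double bond drops to a single bond.

What comes out is a five-membered carbon ring closed by C9-C2. C2 is now a stereocentre, holding hydrogen and fluorine. C4 holds the chlorine and the formal positive charge, and the oxygen is a hydroxyl group on a ring carbon double-bonded to C1.

Barriers from the reactant at its lowest located minimum, in electronic energy, in the gas phase, on geometries optimised at B3LYP-D3(BJ)/def2-SVP.

This step's barrier reads 21.7 kcal/mol at B3LYP-D3(BJ)/def2-SVP and 20.3 kcal/mol at B3LYP-D3(BJ)/def2-TZVP, a move by -1.4 kcal/mol.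

Over 133 steps of the class, computed alike, that change has a median of -0.4 kcal/mol; its middle eight tenths run from -1.4 kcal/mol to +0.2 kcal/mol: this step lies at the lower edge of that span.

Between B3LYP-D3(BJ)/def2-SVP and B3LYP-D3(BJ)/def2-TZVP the class's median move is small, -0.4 kcal/mol: on a next step of this class computed alike it is the allowance that counts: 1.0 kcal/mol around the barrier at B3LYP-D3(BJ)/def2-SVP with the median added, as in eight of ten or more of these steps.

For this step the sum is 21.3 kcal/mol and the barrier at B3LYP-D3(BJ)/def2-TZVP 20.3 kcal/mol: 1.0 kcal/mol apart, within the allowance; without the median added the miss is 1.4 kcal/mol; this step is one of the 133 steps counted.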